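`C/[N+:2]([CH2-:4])=[CH:7]/C.C[CH:3]=[CH2:8]>>C[N:2]1[CH2:4][C@H:3](C)[CH2:8][C@H:7]1C`

`C[N+:2](=[CH2:7])[CH2-:4].C[CH:3]=[CH2:8]>>C[N:2]1[CH2:7][CH2:8][C@H:3](C)[CH2:4]1`

One class holds both reactions shown: taken from left to right as drawn, either one is a 1,3-dipolar cycloaddition of an azomethine ylide to an alkene.

The single change between the two structures is one group: the methyl member has a methyl group where the hydrogen member has a hydrogen atom. On the left-hand side of each reaction stand two molecules. One is the azomethine ylide, in which N2 bears a formal positive charge, is doubly bonded to C7 and is singly bonded to C4, a methylene end with a formal negative charge. The other is the alkene, with C3 doubly bonded to C8. On the right-hand side stands one neutral molecule, a five-membered ring of N2, C4, C3, C8 and C7. It has two new bonds, C7-C8 and C4-C3. C7-N2 drops to a single bond, and C8-C3 drops to a single bond. On both sides of each reaction the varied group sits on C7, itself an atom whose bonds change.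

The four numbers rest on the structures optimised at B3LYP-D3(BJ)/def2-SVP; which member has the lower, that is the more negative, reaction energy is said only for differences above 1.0 kcal/mol; what is compared throughout is the electronic reaction energy in the gas phase; either member's reaction energy is a difference between the separate, relaxed molecules of the two sides: right-hand side less left-hand side.

The methyl member has a reaction energy of -67.2 kcal/mol at M06-2X/def2-TZVP, the hydrogen member one of -70.1 kcal/mol; the two differ by 2.9 kcal/mol, with the hydrogen member the lower.

At ωB97M-V/def2-TZVP the reaction energy of the methyl member is -71.1 kcal/mol and that of the hydrogen member -73.4 kcal/mol: the hydrogen member is lower in reaction energy by 2.3 kcal/mol.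

On paper, the hydrogen member's reaction forwards and the methyl member's backwards add up to an exchange, whose energy is the hydrogen member's reaction energy less the methyl member's.

As the level changes, the methyl member's reaction energy shifts by -3.9 kcal/mol, the hydrogen member's by -3.3 kcal/mol; the difference reads -2.9 kcal/mol at M06-2X/def2-TZVP and -2.3 kcal/mol at ωB97M-V/def2-TZVP and so changes by 0.6 kcal/mol.

The count for this class covers 603 pairs built from 487 reactions: this change of level shifts a reaction energy by 4.4 kcal/mol and the difference within a pair by 0.3 kcal/mol, median sizes; in eight pairs out of ten the difference changes by at most 0.7 kcal/mol; for the 473 pairs that can be ranked at M06-2X/def2-TZVP, the ranking at ωB97M-V/def2-TZVP is the same in 445, reversed in none and too close to call in 28; the pairs counted for the class include this pair.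

On a further pair from this class, the difference at M06-2X/def2-TZVP is kept as the estimate at ωB97M-V/def2-TZVP, with 0.7 kcal/mol either way covering eight cases out of ten; the lower member stays the lower in 445 of 473 pairs that can be ranked; for a single reaction energy the median shift is 4.4 kcal/mol: at least twice a difference's 0.3 kcal/mol; what is measured is the change of level, not the error of either level.

This pair's own difference changes by 0.6 kcal/mol between the two settings, within the rule's 0.7 kcal/mol; the hydrogen member stays the lower member, at M06-2X/def2-TZVP and at ωB97M-V/def2-TZVP.

How often such an estimate holds was counted on some computed cases of the class; for further cases it may hold less often.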